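Notes to self on the ring contraction of `C[c:5]1[nH][n:4](C)[c:2](=[O:8])[c:7]1O` to `C[C:5]1([C:7](O)=[C:2]=[O:8])N[N:4]1C`.

Bonds to track: N4-C5 forms and N4-C2 breaks. That is the whole skeleton change as drawn. In the reactant N4 carries a methyl group and sits in a five-membered ring, bonded to the ring nitrogen that bears hydrogen on one side and to the carbonyl carbon C2 on the other. C5 carries the other methyl group and is bonded to that same neighbouring nitrogen and to C7, which holds the hydroxyl group. C7 in turn is joined to C2, and C2 holds O8.

In the product N4 has let go of C2 and is attached to C5. N4, its neighbouring nitrogen and C5 then make a three-membered ring. The chain of C7, C2 and O8 hangs off C5 as a side arm, and C2 is drawn with two double bonds, one to C7 and one to O8. The atoms that do the work, N4, C5, C7 and C2, form a ring of four atoms at the transition state.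

Questions to carry along the path. Do the making and the breaking at N4 go together or one after the other? Where on the path is the top? How high is it?

Conventions, so I do not mix things up when I reread this: bond orders are Wiberg bond orders in the IAO basis, and energies are given in electronic energy at B3LYP-D3(BJ)/def2-SVP in the gas phase, unless something else is named, and a barrier is counted from the minimum at the reactant end of the path.

On the way up, the things to watch are the gap between N4 and C5 and the hold of N4 on C2. The calculation shows that at 24% of the stretch of the path in which the bonds change the electronic energy at B3LYP-D3(BJ)/def2-SVP in the gas phase is 93.6 kcal/mol above the minimum at the reactant end of the path, with N4-C5 at 1.91 Å (bond order 0.22), N4-C2 at 1.62 Å (0.74).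

Next, the location of the top. According to the calculation, the transition state lies at 34% of the stretch of the path in which the bonds change. The geometry there is worth noting for both distances at N4: at 34% of the stretch of the path in which the bonds change the electronic energy at B3LYP-D3(BJ)/def2-SVP in the gas phase is 100.6 kcal/mol above the minimum at the reactant end of the path, with N4-C5 at 1.75 Å (bond order 0.55), N4-C2 at 1.69 Å (0.62).

How high, then? The calculation gives a barrier of 100.6 kcal/mol in electronic energy above the minimum at the reactant end of the path at B3LYP-D3(BJ)/def2-SVP in the gas phase. A single-point energy on the same geometry gives a barrier of 97.5 kcal/mol in electronic energy above the minimum at the reactant end of the path at ωB97M-V/def2-TZVP//B3LYP-D3(BJ)/def2-SVP in the gas phase.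

Now the question of order at N4. For each bond there is a marker along the path: N4-C5 is half changed at 33% of the stretch of the path in which the bonds change, and N4-C2 is half changed at 38% of that stretch. As for the verdict of the calculation, along the path N4-C5 and N4-C2 change together.

Does anything interrupt the path between the two ends? In the calculation the path has a single stage.

Last thing to look at is the product end, where the three-membered ring is in place and the side arm with C2 and O8 is leaving N4. The distances at N4 and the energy there are what I want on file: at 98% of the stretch of the path in which the bonds change the electronic energy at B3LYP-D3(BJ)/def2-SVP in the gas phase is 79.0 kcal/mol above the minimum at the reactant end of the path, with N4-C5 at 1.43 Å (bond order 0.94), N4-C2 at 2.28 Å (0.13).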